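Two bonds have to break in `C[c:1]1[n:8][n:9][n:4](-c2cccc(-c3ccccc3Cl)c2)[n:5]1>>C[C:1]#[N+:5][N-:4]c1cccc(-c2ccccc2Cl)c1.[N:8]#[N:9]`, C1-N8 and N4-N9, and two have to end as triple bonds, C1-N5 and N9-N8. As drawn, from left to right, this step is a loss of dinitrogen from a 2,5-disubstituted tetrazole to a nitrile imine. The reactant is a tetrazole: a ring of five atoms, one carbon and four nitrogens, running C1, N8, N9, N4, N5 and back to C1. C1 is the sole ring carbon and carries a methyl group; its ring neighbours are N8 and N5. N4 is the substituted ring nitrogen, bonded to N9 and N5 within the ring and to an aryl group outside it. N8, N9 and N5 bear no substituent. The aryl group is a phenyl ring joined to N4, with a second phenyl ring at its meta position; this second ring has a chlorine on the carbon ortho to the bond between the two rings. Each of the two breaking bonds ends at one atom of the adjacent pair N8 and N9, so this pair leaves the ring as one molecule, dinitrogen, with a triple bond between N9 and N8. The other three ring atoms stay joined as an open chain, the nitrile imine. C1 now bears the methyl group and a triple bond to N5; N5 carries a formal positive charge and is bonded to C1 and N4; N4 carries a formal negative charge and keeps the aryl group. Electronic energies in the gas phase, barriers from the reactant at its lowest located minimum; both levels on geometries from B3LYP-D3(BJ)/def2-SVP. From B3LYP-D3(BJ)/def2-SVP to B3LYP-D3(BJ)/def2-TZVP this step's barrier goes from 39.0 kcal/mol to 35.7 kcal/mol: by -3.3 kcal/mol. The 125 steps of its class computed alike show -3.5 kcal/mol in the median for that change, eight of ten between -3.8 kcal/mol and -3.2 kcal/mol: this step lies inside that span. What to allow for on a next step of this class computed alike: 0.3 kcal/mol around the barrier at B3LYP-D3(BJ)/def2-SVP with the class's median added, as in eight of ten or more of these steps. Tried on this step: 35.5 kcal/mol expected, 35.7 kcal/mol found at B3LYP-D3(BJ)/def2-TZVP: off by 0.2 kcal/mol, inside the allowance.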